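`CC(C)[C@H:3](C(F)F)[C:6](=O)[CH:9]=[N+:4]=[N-:7]`

A: Look at the groups first. C3 carries an isopropyl group, a difluoromethyl group and a hydrogen, and it is bonded to the carbonyl carbon C6. On the other side of C6 stands C9, which carries a hydrogen and the diazo group: N4 with its formal positive charge, N7 with its formal negative charge.

B: And what is drawn on the right-hand side?

A: Here is the whole reaction with its labels: `CC(C)[C@H:3](C(F)F)[C:6](=O)[CH:9]=[N+:4]=[N-:7]>>CC(C)[C@H:3](C(F)F)[CH:9]=[C:6]=O.[N:4]#[N:7]`.

A: As drawn, from left to right, this step is a Wolff rearrangement.

B: Read the bonds off for me.

A: On the right, C3 is bonded to C9, and C6 is bonded to C9 and its oxygen alone. One bond forms, C3-C9. Two bonds break, C3-C6 and C9-N4. C6-C9 is drawn single on the left and double on the right. N4-N7 is drawn double on the left and triple on the right, where the two nitrogens stand as a free molecule.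

B: Does C3 keep its own groups?

A: Yes. The isopropyl group, the difluoromethyl group and the hydrogen stay on C3 on both sides, and C3 is drawn with a defined configuration on both sides. C9 keeps its hydrogen as well.

B: Then three things are open. Where on the path does the transition state lie? How high does it stand? And do C9-N4, C3-C6 and C3-C9 change together or one after the other?

A: We can follow the path from the reactant end and take them in turn. The level is B3LYP-D3(BJ)/def2-SVP in the gas phase and the energies are given in electronic energy, unless something else is named; a barrier is counted from the minimum at the reactant end of the path. The bond orders are of Wiberg's kind, in the IAO basis.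

B: Which atoms do we watch?

A: C3 and C9. C9 has its link to N4, and C3 has its link to C6 and its new link to C9. Those three distances and their bond orders are what to read at each point. At 24% of the stretch of the path in which the bonds change the electronic energy at B3LYP-D3(BJ)/def2-SVP in the gas phase is 40.4 kcal/mol above the minimum at the reactant end of the path, with C3-C9 at 2.37 Å (bond order 0.07), C3-C6 at 1.57 Å (0.86), C9-N4 at 1.94 Å (0.48).

B: Where is the transition state on that stretch?

A: The transition state comes at 39% of the stretch of the path in which the bonds change, and judged by how far the bond changes have come, the transition state is early.

B: What do the same three bonds look like at the transition state?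

A: Read them again, with C9-N4 in view. At 39% of the stretch of the path in which the bonds change the electronic energy at B3LYP-D3(BJ)/def2-SVP in the gas phase is 42.8 kcal/mol above the minimum at the reactant end of the path, with C3-C9 at 2.23 Å (bond order 0.18), C3-C6 at 1.61 Å (0.77), C9-N4 at 2.20 Å (0.21).

B: And how high is that summit for the step?

A: The calculation gives a 42.8 kcal/mol barrier in electronic energy above the minimum at the reactant end of the path at B3LYP-D3(BJ)/def2-SVP in the gas phase. Next to it stands a 33.0 kcal/mol barrier in electronic energy above the minimum at the reactant end of the path at ωB97M-V/def2-TZVP//B3LYP-D3(BJ)/def2-SVP in the gas phase.

B: At the transition state, has C9-N4 come further than the two bonds at C3?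

A: C9-N4 is further along than C3-C9 at the transition state, and C9-N4 is further along than C3-C6 at the transition state.

B: And over the whole stretch, what is the order?

A: Along the path C3-C9 lags behind C9-N4, and along the path C9-N4 changes before C3-C6. Each bond has its own midpoint: C9-N4 is half changed at 17% of the stretch of the path in which the bonds change, C3-C6 is half changed at 61% of that stretch, and C3-C9 is half changed at 65% of that stretch.

B: What is there to read at the far part of the stretch?

A: Look at C3 once more, now between C6 and C9, and at what remains of the link from C9 to N4. At 98% of the stretch of the path in which the bonds change the electronic energy at B3LYP-D3(BJ)/def2-SVP in the gas phase is 1.1 kcal/mol below the minimum at the reactant end of the path, with C3-C9 at 1.58 Å (bond order 0.89), C3-C6 at 2.14 Å (0.09), C9-N4 at 2.94 Å (0.00). The point at 98% of that stretch is not the path's end: its energy stands 21.7 kcal/mol above the minimum at the product end of the path. The step has a reaction energy in electronic energy between the minima at the two ends of the path at B3LYP-D3(BJ)/def2-SVP in the gas phase that comes to -22.8 kcal/mol. This step's reaction energy is better taken from ωB97M-V/def2-TZVP, which on the same geometries gives -33.4 kcal/mol.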